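Five atoms make up the ring in which the bonds change at the saddle point, and the reaction as drawn carries their labels: `N#C[C:3]#[N+:4][O-:6].COC(=O)[CH:1]=[C:9](C)C>>COC(=O)[C@@H:1]1[O:6][N:4]=[C:3](C#N)[C:9]1(C)C`.

Which atoms are they? Three belong to the nitrile oxide `N#C[C:3]#[N+:4][O-:6]`: C3, N4 and O6 form a chain, with a cyano group on C3, a triple bond from C3 to N4 and a single bond from N4 to O6. As drawn, N4 bears a positive formal charge and O6 a negative one. The other two belong to `COC(=O)[CH:1]=[C:9](C)C`: C1 and C9 are the carbons of its double bond. C1 bears one hydrogen and the methyl ester group, and C9 bears two methyl groups.

What joins what? The two ends of the chain meet the two ends of the double bond, C3 at C9 and O6 at C1. C3-C9 forms, and O6-C1 forms in the same step. These are the two bonds that form, and the drawing shows none that breaks. At the transition state of this step the ester carbonyl group is s-cis to the reacting C9-C1 double bond.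

What becomes of the bonds already there? C3-N4 drops to a double bond. C9-C1 drops to a single bond. N4 and O6 are joined by a single bond on both sides of the drawing, and the product bears no formal charges.

What comes out? The product `COC(=O)[C@@H:1]1[O:6][N:4]=[C:3](C#N)[C:9]1(C)C` holds a five-membered ring of O6, N4, C3, C9 and C1. C3 keeps its cyano group and stands between N4 and C9. C9 keeps its two methyl groups. C1, joined to O6 and C9, keeps the ester group and its hydrogen, and it is the one stereocentre of the product as drawn.

Each number in a solvent rests on single points at the gas-phase geometries, in electronic energy at B3LYP-D3(BJ)/def2-SVP, and is set against the gas phase; the barrier is counted from the complex of the two partners; up to 0.5 kcal/mol counts as about the same.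

The calculation assigns this step a barrier of 19.1 kcal/mol in the gas phase.

In the conductor-like model acetonitrile lowers the barrier by 0.9 kcal/mol and toluene lowers it by 0.4 kcal/mol: the second counts as about the same as in the gas phase.

In SMD acetonitrile lowers the barrier by 0.6 kcal/mol and toluene raises it by 0.3 kcal/mol: the second counts as about the same as in the gas phase.

The two continuum models part most for toluene: SMD gives a barrier 0.7 kcal/mol higher than the conductor-like model.

Charges are IAO charges.

The labelled atoms are C3, N4 and O6 of the chain and C1 and C9 of the double bond, and at them C3-C9 and O6-C1 form, C3-N4 drops to a double bond and C9-C1 drops to a single bond.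

At the transition state the labelled atoms bear 0.28 e less charge, signs aside, than at the reactant end of the path.

Take 100 steps computed alike whose labelled atoms bear over 0.10 e less charge, signs aside, at the transition state: acetonitrile in the conductor-like model lowers the barrier in 30 of them, leaves it about the same in 35 and raises it in 35; this step is among the 30 with the lower barrier; in SMD acetonitrile lowers this step's barrier.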